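The bonds to be made and broken can be read from the reaction as drawn: `C[C:7](=[O:6])[C:10](c1ccncc1)=[C:3]=[O:1].FC(F)(F)[CH:8]=[O:4]>>C[C:7]1=[C:10](c2ccncc2)[C:3](=[O:1])[O:4][C@H:8](C(F)(F)F)[O:6]1`. As drawn, from left to right, this step is a [4+2] cycloaddition of an alpha-oxoketene with a carbonyl compound to a 1,3-dioxin-4-one.

Two bonds form, O6-C8 and C3-O4, and each joins an atom of one reactant to an atom of the other. The drawing marks no bond as broken outright; every other change is a change of bond order.

One reactant, `C[C:7](=[O:6])[C:10](=[C:3]=[O:1])c1ccncc1`, is a ketene with C3 as its central carbon. At C10 it carries an acetyl group, with C7 as the carbonyl carbon and O6 as the carbonyl oxygen, and a pyridine ring joined through the carbon opposite the ring nitrogen. The other reactant, `[O:4]=[CH:8]C(F)(F)F`, is trifluoroacetaldehyde: C8 is its carbonyl carbon, bearing a hydrogen and the trifluoromethyl group, and O4 is its carbonyl oxygen. The product, `CC1=C(c2ccncc2)C(=O)O[C@H](C(F)(F)F)O1`, contains a six-membered ring with two ring oxygens.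

C8-O4 drops to a single bond. O6-C7 drops to a single bond, and C10-C3 drops to a single bond. C7-C10 rises to a double bond, which carries the methyl group at C7 and the pyridine ring at C10. C3 ends as the carbonyl carbon of a cyclic ester, with O4 as its ring oxygen. C8 ends as an acetal carbon between O4 and O6, and it is a stereocentre, drawn with a single configuration.

Throughout this class two molecules become one; the two reaction energies told here are taken between the separate, relaxed molecules of the two sides, as the product side's energy less the reactant side's; the geometries, the harmonic frequencies and the energies all come from one level, B3LYP-D3(BJ)/def2-SVP in the gas phase; each species counts as an ideal gas at 1 atm, 298.15 K. This step has an electronic reaction energy of -36.7 kcal/mol; in free energy it stands at -16.5 kcal/mol: a correction of +20.2 kcal/mol. The entropy term alone comes to +16.6 kcal/mol: the product is one molecule where two moved and turned freely, and that motion is now vibration; zero-point energy and thermal enthalpy make up the other +3.6 kcal/mol of the correction. Over 22,021 computed steps of every class in which two molecules become one (up to 28 non-hydrogen atoms), the median of the corrections is +18.1 kcal/mol and four in five fall between +16.1 kcal/mol and +19.7 kcal/mol; for a similar step of a class not counted here: add 18.1 kcal/mol to its electronic reaction energy; margin 2.0 kcal/mol. That margin comes from the classes counted, most of them cycloadditions, and does not hold for every class: many steps that join two molecules add only about 15 kcal/mol. Counting this class alone, 473 steps give a median correction of +19.7 kcal/mol, four in five between +18.8 kcal/mol and +20.5 kcal/mol; this step lies inside that range. The finer rule puts the reaction energy in free energy of a further step of the class at its electronic reaction energy plus 19.7 kcal/mol, margin 0.9 kcal/mol (how far that range reaches from its median); the margins told here describe the correction's spread, not the reaction energy's accuracy. On this step the coarser rule gives -18.6 kcal/mol against -16.5 kcal/mol computed: 2.1 kcal/mol apart, outside the coarser rule's margin of 2.0 kcal/mol. By the class's median, -36.7 kcal/mol plus 19.7 kcal/mol, the estimate for this step is -17.0 kcal/mol: a gap of 0.5 kcal/mol to the computed -16.5 kcal/mol, inside the class's margin of 0.9 kcal/mol; the nearer estimate is the class's.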